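`C=[CH:6][O:9][CH:5]=[C:3](N)N`
`C=[CH:6]O[CH:5]=[C:3](N)[NH2:8]`

I list the bonds first. In channel 1, C3-C6 forms and C6-O9 breaks. In channel 2, H8-H6 forms and C5-C6 forms, while C6-H6 breaks and N8-H8 breaks. Both channels begin with the same molecule, `C=COC=C(N)N`.

I draw channel 1 with its labels: `C=[CH:6][O:9][CH:5]=[C:3](N)N>>C=[CH:6][C:3](N)(N)[CH:5]=[O:9]`. In the reactant, O9 links the vinyl carbon C6 to C5, and C5 is doubly bonded to C3, the carbon that bears the two amino groups. In the product, C6 sits on C3, and O9 belongs to an aldehyde group on C5. The vinyl group has changed its partner, from oxygen to carbon. C5-O9 rises to a double bond. C3-C5 drops to a single bond. The reacting atoms C3, C5, O9 and C6 form a ring of four atoms at the transition state. One molecule goes in, one molecule comes out.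

Now channel 2: `C=[CH:6]O[CH:5]=[C:3](N)[NH2:8]>>[H]/[N:8]=[C:3](\N)[CH:5]1O[C:6]1=C.[H][H]`. Here C6 gives up its hydrogen H6, and the amino nitrogen N8 gives up H8. The two hydrogens pair up as `[H][H]`. C6 bonds to C5, and a three-membered ring with the ether oxygen stands in the product `[H]/[N:8]=[C:3](\N)[CH:5]1O[C:6]1=C`. C3-C5 drops to a single bond. C3-N8 rises to a double bond. The reacting atoms form a ring of six atoms at the transition state. Two molecules come out.

My questions are these. How far has each bond come at each saddle point? How high is each barrier? Where does each product side lie?

I need a measure for the bonds. I fix it now: bond orders are Wiberg bond orders in the IAO basis and charges are IAO charges, at B3LYP-D3(BJ)/def2-SVP on the data set's geometries.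

I take the four-atom ring of channel 1. On its two bonds: C3-C6 has made 53% of its change in bond order at the transition state of channel 1, and C6-O9 has made 40% of its change in bond order. For the charges, I find C3 with a charge of 0.12 e, C6 with a charge of 0.01 e and O9 with a charge of -0.29 e.

I turn to channel 2, where four bonds are drawn as made or broken. The carbon-carbon closure comes up for inspection: C5-C6 has made 85% of its change in bond order at the transition state of channel 2. The two bonds to hydrogen that break: C6-H6 has made 58% of its change in bond order, and N8-H8 has made 53% of its change in bond order. The new bond between the hydrogens: H8-H6 has made 41% of its change in bond order. I set the ring closure against the others. C5-C6 is further along than C6-H6 at the transition state of channel 2, and at the transition state of channel 2, N8-H8 is less advanced than C5-C6. C5-C6 is further along than H8-H6 at the transition state of channel 2. On the hydrogen that C6 gives up: C6-H6 is further along than H8-H6 at the transition state of channel 2.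

What do the two hydrogens carry at this saddle point? I read H6 with a charge of -0.07 e at the transition state of channel 2 and H8 with a charge of 0.14 e. Their former partners show C6 with a charge of 0.21 e and N8 with a charge of -0.44 e.

Where do the two saddle points stand between their two sides? The computed bond orders say that the transition state is central in both channels.

Now I need energies, and a convention comes with them: what follows is electronic energy at B3LYP-D3/TZVP in the gas phase wherever nothing else is named, with each barrier counted from the reactant as the data set optimised it on its own. The energies are the RGD1 data set's own, at B3LYP-D3/TZVP; the set assigned each saddle point to its reaction with a trained classifier and reports no path followed from any of them at a DFT level; bond orders and charges are ours, at B3LYP-D3(BJ)/def2-SVP on the data set's geometries.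

The barriers, side by side: from channel 1 to channel 2 the barrier in electronic energy at B3LYP-D3/TZVP in the gas phase (above the reactant as the data set optimised it on its own) goes up by 14.5 kcal/mol, from 73.2 kcal/mol to 87.7 kcal/mol. The verdict on the fork is that channel 1 has the lower barrier of the two channels told here.

The product sides remain, and for them the reaction energy in electronic energy at B3LYP-D3/TZVP in the gas phase (between the molecules of the two sides, each as the data set optimised it on its own) on channel 1, -5.8 kcal/mol, is lower than that on channel 2, 36.7 kcal/mol.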